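A first thought needs only the drawing, and we put it on the board: `O=c1o[cH:2][cH:1][cH:9][cH:5]1.C[C:4](CO)=[CH2:3]>>C[C@@:4]1(CO)[C@@H:5]2C(=O)O[C@@H:2]([CH:1]=[CH:9]2)[CH2:3]1`. The forecaster thought at once that the four ring carbons C2, C1, C9 and C5 would act as one unit, with the alkene adding across its two ends. As drawn, from left to right, this step is a Diels-Alder reaction of a 2-pyrone with an alkene. Partner A is `O=c1[cH:5][cH:9][cH:1][cH:2]o1`, which bears C1, C2, C5 and C9, and partner B is `[CH2:3]=[C:4](C)CO`, which bears C3 and C4.

Let us read the drawing slowly before going on. Partner A is a ring of six atoms: C5, C9, C1, C2, the ring oxygen and the carbonyl carbon. C2 is bonded to the ring oxygen, and C5 is bonded to the carbonyl carbon. In partner B, C3 is the bare methylene end of the alkene, and C4 carries the methyl group and the hydroxymethyl group. Two bonds form, C5-C4 and C2-C3. In the product as drawn, C9-C1 rises to a double bond, while C1-C2, C5-C9 and C4-C3 each drop to a single bond. The product holds a new six-membered carbon ring, and the ester group remains as a bridge across it.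

Now we follow the forecaster's argument. The forecaster reasoned that partner A would be electron-poor and partner B electron-rich. It reasoned that the pairing should run through the empty orbital of partner A and the filled orbital of partner B. It expected the empty orbital to be concentrated on C2 and the filled orbital to be largest on C3. The forecaster concluded that C2-C3 would be the strong contact and the shorter forming bond. It expected C5-C4 to trail clearly, and it reasoned that the fully substituted C4 would be a poor site for a new bond.

On the height of the climb, the forecaster reasoned that three things would have to be paid for. The ring would give up a stabilisation of its own, the alkene would bring no activating group, and a fully substituted centre would have to be built at C4. The forecaster pictured one bond fairly advanced and the other hardly begun. It concluded that the transition state should be central.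

We leave that argument on the left of the board and turn to the calculation. The optimised saddle point carries a single imaginary frequency of 541i cm-1. Take the contact between the carbonyl side of the ring and the substituted alkene carbon, where the structure has C5-C4 at 2.56 Å at the transition state. The forecast of 2.50 Å for C5-C4 is 0.06 Å shorter than the calculated value and counts as a hit. Across the ring, at the contact next to the ring oxygen, we read C2-C3 at 1.99 Å. The forecast of 2.12 Å for C2-C3 is 0.13 Å longer than the calculated value and counts as a hit. For scale, we write beside them C5-C4 at 1.58 Å at the product end of the path and C2-C3 at 1.54 Å.

For the next question, by bond order is meant the Wiberg bond order in the IAO basis, by charge the IAO charge, at B3LYP-D3(BJ)/def2-SVP. The two new contacts stand at a bond order of 0.24 for C5-C4 at the transition state and a bond order of 0.51 for C2-C3. In the ring of partner A we find a bond order of 1.50 for C9-C1, a bond order of 1.39 for C5-C9 and a bond order of 1.27 for C1-C2, and the alkene of partner B has a bond order of 1.41 for C4-C3. C5-C4 has covered 26% of the way to its product bond order, while C2-C3 has covered 51% of the way to its product bond order. The two forming bonds have made 39% of their change in bond order on average, and the structure has a synchronicity of 0.68 at the transition state. Of the stretching of the two forming bonds in the imaginary mode, C2-C3 makes up 81%. On the look of the saddle point as a whole, the blind forecast that the transition state would be central does not hold: the transition state is early. Tracing the route from one end to the other, the path has a single stage. Along the path C2-C3 changes before C5-C4.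

Electrons travel between the molecules as well: partner B has given up 0.12 e of charge at the transition state, and partner A has taken up 0.12 e of charge at the transition state. We jot the orbitals of the separate molecules next to that. Partner B has the HOMO of partner B at -6.9 eV at B3LYP-D3(BJ)/def2-SVP, and partner A has the LUMO of partner A at -1.9 eV at B3LYP-D3(BJ)/def2-SVP. The gap from the HOMO of partner B to the LUMO of partner A at B3LYP-D3(BJ)/def2-SVP, 5.0 eV, is smaller than the gap from the HOMO of partner A to the LUMO of partner B at B3LYP-D3(BJ)/def2-SVP, 7.1 eV.

Energies come next, and energies are given in free energy (harmonic, 1 atm) at ωB97M-V/def2-TZVP//B3LYP-D3(BJ)/def2-SVP in the gas phase, unless something else is named, and a barrier is counted from the complex of the two partners. Reshaping the two molecules comes at a price, and the electronic distortion energy of partner B at B3LYP-D3(BJ)/def2-SVP in the gas phase, 14.7 kcal/mol, is smaller than that of partner A, 24.1 kcal/mol. Set against that price stands an electronic interaction energy of -27.2 kcal/mol between the two distorted partners at the transition state at B3LYP-D3(BJ)/def2-SVP in the gas phase. Across the step as a whole we have a reaction energy of -15.0 kcal/mol in free energy (harmonic, 1 atm) between the minima at the two ends of the path at ωB97M-V/def2-TZVP//B3LYP-D3(BJ)/def2-SVP in the gas phase. One count of the climb gives a barrier in electronic energy above the separated molecules at B3LYP-D3(BJ)/def2-SVP in the gas phase that comes to 11.5 kcal/mol. The count we came for is a barrier in free energy (harmonic, 1 atm) above the complex of the two partners at ωB97M-V/def2-TZVP//B3LYP-D3(BJ)/def2-SVP in the gas phase that comes to 30.4 kcal/mol. The blind forecast of 32.0 kcal/mol for the barrier in free energy (harmonic, 1 atm) above the complex of the two partners at ωB97M-V/def2-TZVP//B3LYP-D3(BJ)/def2-SVP in the gas phase lies 1.6 kcal/mol over the calculated value and counts as a hit.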